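The forecaster thought first of a three-atom unit adding across a terminal alkene to close a five-membered ring. The drawn structures show just that. In `CC(=O)[C:8]#[N+:2][O-:7].c1coc([CH:6]=[CH2:5])n1>>CC(=O)[C:8]1=[N:2][O:7][CH2:5][C@H:6]1c1ncco1` the chain C8, N2, O7 sits at the end of an acetyl group, and the vinyl group C6, C5 hangs on an oxazole ring. C8-C6 forms and O7-C5 forms, so the oxazole ends up on the ring carbon next to C8. For the names used below, partner A is `CC(=O)[C:8]#[N+:2][O-:7]`, which bears N2, O7 and C8, and partner B is `[CH2:5]=[CH:6]c1ncco1`, which bears C5 and C6.

The forecaster reasoned that the acetyl group on the three-atom unit would pull its frontier orbitals down. It thought that this would give the carbon end more appetite for electrons. The oxazole on the alkene was thought to be both mildly electron-pulling and conjugating, and the forecaster judged that the alkene would therefore be neither rich nor poor. The forecaster concluded that the two partners should be roughly matched, and that the acetyl group should help somewhat by steadying the charge that develops. From there it expected a barrier toward the low end of what additions of this type would need in the gas phase.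

On the geometry, the forecaster argued that the carbon end of the three-atom unit would engage the alkene first. It therefore expected the carbon-carbon contact to be the tighter of the two at the saddle point, and it expected the carbon-oxygen contact to be the more stretched one. The forecaster reasoned that both contacts would still be long and that the reaction should give off energy, so it expected a transition state lying early.

Now to the calculation, geometry first. On the course of the reaction, the path runs in one stage, and the reacting atoms form a ring of five atoms at the saddle point, which has a single imaginary frequency of 411i cm-1. The optimised saddle point has C8-C6 at 2.21 Å at the transition state. Regarding this carbon-carbon contact, the forecast of 2.20 Å for C8-C6 came out 0.01 Å too short, which counts as a hit. The other new contact is O7-C5 at 2.19 Å. The forecast of 2.40 Å for O7-C5 came out 0.21 Å too long. For scale, the finished ring has C8-C6 at 1.53 Å at the product end of the path and O7-C5 at 1.45 Å.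

How far have the bonds come by then? A word on the bookkeeping: the bond orders are of Wiberg's kind, in the IAO basis and the charges are IAO charges, at B3LYP-D3(BJ)/def2-SVP. By that count, the bond order of C8-C6 at the transition state, 0.31, and that of O7-C5, 0.28, are about the same. Within the old framework the saddle point shows C8-N2 with a bond order of 2.04 at the transition state, C6-C5 with a bond order of 1.55 and N2-O7 with a bond order of 1.44. Expressed as progress, the two forming bonds have made 31% of their change in bond order on average. As to where the saddle point lies along the way, the blind forecast that the transition state would be early holds: the saddle point is early. The flow of charge between the two molecules can be read too: partner A has taken up 0.04 e of charge at the transition state.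

What does it cost to get there? The convention comes before any energy: the level is ωB97M-V/def2-TZVP//B3LYP-D3(BJ)/def2-SVP in the gas phase and the energies are given in electronic energy, unless something else is named; a barrier is counted from the separated molecules. The finished ring lies at a reaction energy of -50.1 kcal/mol in electronic energy between the separate, relaxed molecules of the two sides at ωB97M-V/def2-TZVP//B3LYP-D3(BJ)/def2-SVP in the gas phase. The cost of the climb can be split into bending each molecule into shape and what the two get back on meeting: the 20.5 kcal/mol of electronic energy to distort partner A, the 5.3 kcal/mol of electronic energy to distort partner B and the electronic interaction energy of -18.6 kcal/mol between them add up to the barrier of 7.2 kcal/mol in electronic energy above the separated molecules at B3LYP-D3(BJ)/def2-SVP in the gas phase. Between the two bending costs, the electronic distortion energy of partner B at B3LYP-D3(BJ)/def2-SVP in the gas phase, 5.3 kcal/mol, is smaller than that of partner A, 20.5 kcal/mol. The choice of functional matters for the height of the climb, and one of the others finds a barrier in electronic energy above the separated molecules at M06-2X/def2-TZVP//B3LYP-D3(BJ)/def2-SVP in the gas phase that comes to 15.3 kcal/mol. At the reference level the result is a barrier in electronic energy above the separated molecules at ωB97M-V/def2-TZVP//B3LYP-D3(BJ)/def2-SVP in the gas phase that comes to 11.8 kcal/mol. Against that figure, the blind forecast of 11.0 kcal/mol for the barrier in electronic energy above the separated molecules at ωB97M-V/def2-TZVP//B3LYP-D3(BJ)/def2-SVP in the gas phase came out 0.8 kcal/mol too low, which counts as a hit.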